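Start with the groups at the reacting atoms, as drawn in `COc1ccc(/[CH:5]=[CH:2]/[CH2:9][Si:1](F)(F)F)cc1>>COc1ccc([C@@H:5]([CH:2]=[CH2:9])[Si:1](F)(F)F)cc1`. The step drawn here, read from left to right, is a 1,3-silyl shift of an allylsilane.

Left side first. Si1 carries three fluorines, and this trifluorosilyl group sits on C9, a methylene carbon with two hydrogens. C9 is joined to C2, and C2 is double-bonded to C5, with the double bond drawn trans. C2 and C5 each carry one hydrogen. C5 also holds a benzene ring, and that ring has a methoxy group para to C5. In this molecule, silicon and ring stand at opposite ends of the three-carbon chain C9, C2, C5.

Right side next. The product is an isomer of the reactant, and here silicon and ring both stand on C5. That carbon holds four different groups: the ring, one hydrogen, Si1 and C2. It is a stereocentre, drawn as one configuration, and the reactant has no stereocentre. C2 is double-bonded to C9, which ends the chain as a terminal methylene, giving a vinyl group on C5.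

Now the bonds. Si1-C5 is the new bond, and Si1-C9 is lost. Si1 passes from C9 to C5, from one end of the chain to the other. C2-C5 drops to a single bond, and C9-C2 rises to a double bond.

The energies are electronic, in the gas phase; each reaction energy is taken between the reactant and the product, each at its lowest located minimum; the two levels differ in how the energy is computed, not in the structures: the geometries are those of B3LYP-D3(BJ)/def2-SVP. This step's reaction energy reads 8.5 kcal/mol at B3LYP/def2-SVP and 6.0 kcal/mol at B3LYP-D3(BJ)/def2-SVP; that is a shift of -2.5 kcal/mol. In this class, with 227 steps counted, the shift has its median at -2.0 kcal/mol; -2.8 kcal/mol to -0.7 kcal/mol holds eight of ten; among those counted, this step lies inside that span. As to a further step of the class, take 2.0 kcal/mol off the value at B3LYP/def2-SVP, and the result estimates that step's reaction energy at B3LYP-D3(BJ)/def2-SVP, with a margin of 1.3 kcal/mol, as far as that span reaches from the median; what the margin covers is the shift's spread among the counted steps, not the error of either level. Applied to this step, the rule turns 8.5 kcal/mol into 6.5 kcal/mol (less 2.0 kcal/mol), against 6.0 kcal/mol at B3LYP-D3(BJ)/def2-SVP, a gap of 0.5 kcal/mol, inside the margin.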